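Look at what sits on the reacting atoms in `O=[C:6]=[C:5](Cl)Cl.CC(C)C(C)(C)[C:8]#[CH:9]>>CC(C)C(C)(C)[C:8]1=[CH:9][C:5](Cl)(Cl)[C:6]1=O`. As drawn, from left to right, this step is a [2+2] cycloaddition of a ketene with an alkyne to a cyclobutenone. What does each molecule carry? In the ketene, C6 is the central carbon, with a double bond to oxygen and another to C5, and C5 carries two chlorine atoms. The alkyne is terminal: C9 carries one hydrogen, and C8 carries a quaternary carbon with two methyl groups and an isopropyl group. Which bonds change? C5-C9 forms, joining the chlorine-bearing carbon of the ketene to the alkyne carbon with the hydrogen. C6-C8 forms, joining the carbonyl carbon to the alkyne carbon with the branched alkyl group. C5-C6 drops to a single bond, and C8-C9 drops to a double bond. What do you find new in the product? A four-membered ring of C5, C6, C8 and C9, in which C5 now bears two chlorines and two ring bonds, C6 a ketone oxygen, and C8 and C9 a ring double bond. Both barriers are electronic energies in the gas phase, counted from the separated molecules, on geometries from B3LYP-D3(BJ)/def2-SVP. The barrier of this step: 17.5 kcal/mol at M06-2X/def2-TZVP; 17.0 kcal/mol at ωB97M-V/def2-TZVP; the move, -0.5 kcal/mol. Computed alike, 102 steps of its class show a median move of -0.8 kcal/mol; eight of ten of those steps lie between -1.5 kcal/mol and 0.0 kcal/mol: this step lies inside that span. What to allow for on a next step of this class computed alike: 0.8 kcal/mol around the barrier at M06-2X/def2-TZVP with the class's median added, as in eight of ten or more of these steps. Before anything is added, this step's two barriers stand 0.5 kcal/mol apart; the median puts the sum at 16.7 kcal/mol, a distance of 0.3 kcal/mol: within the allowance. The 102 steps counted do not include this step.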